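Let us take this case from the side of somebody who has no computer. What could the forecaster see? The two reactants, `[H]/N=[CH:4]\[CH2:5]C` and `O[OH:7]`, the two products, `C[CH3:5]` and `[H]/N=[CH:4]\[O:7]O`, and the list of bonds that change. What could it not see? Any number from the calculation.

Read the drawings with me. In the reactants C4 is the imine carbon and is bonded to the methylene carbon C5, and O7 of the peroxide carries H7. In the products C5 carries the former H7, and C4 carries O7. So C5-H7 forms, C4-O7 forms, O7-H7 breaks and C5-C4 breaks. How many atoms take part? Four, and at the transition state they make a ring of four atoms.

Now the reasoning. The forecaster reasoned that the ethyl group would have to leave C4 like a carbanion that is protonated in the same moment. It thought that a saturated carbon-carbon bond would offer nothing to assist this. The forecaster judged the peroxide a poor nucleophile toward a neutral imine, and it expected no stabilisation of negative charge on C5 from the alkyl group. The hydrogen in the ring of four was expected to bridge at an angle where it would prefer a straight line. The forecaster concluded that the barrier should stand above that of an ordinary polar addition.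

And the position of the saddle point? The forecaster argued that the bonds made and the bonds given up would roughly balance. It therefore expected no pull toward either side and guessed a central transition state. The forecaster pictured the carbon-oxygen bond as still long there, and it pictured the bond from oxygen to hydrogen as stretched but not yet broken.

Now to the calculation, geometry before energy. The saddle point shows C5-H7 at 1.32 Å and C4-O7 at 2.01 Å and O7-H7 at 1.34 Å and C5-C4 at 2.09 Å at the transition state. Distances are one measure; what do the bond orders say? A word on terms: by bond order is meant the Wiberg bond order in the IAO basis, by charge the IAO charge, at B3LYP-D3(BJ)/def2-SVP on the data set's geometries. For the two bonds that form, the bond order of C5-H7 at the transition state, 0.42, is larger than that of C4-O7, 0.32. For the two that break, the bond order of C5-C4 at the transition state, 0.35, is larger than that of O7-H7, 0.29. On how much of its change each breaking bond has made: O7-H7 has made 66% of its change in bond order at the transition state, and C5-C4 has made 65% of its change in bond order. For the two forming bonds, C5-H7 has made 44% of its change in bond order, and C4-O7 has made 31% of its change in bond order. Over the whole ring, on average the four forming and breaking bonds stand at 51% of their change in bond order. The calculation also gives a synchronicity of 0.82 at the transition state.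

Where does the charge sit in that ring? The calculation puts a charge of -0.39 e on C5 at the transition state and a charge of 0.17 e on C4. On the peroxide side it gives a charge of -0.40 e on O7 and a charge of 0.28 e on H7.

How high is the saddle point? A convention comes in here: what follows is electronic energy at B3LYP-D3/TZVP in the gas phase wherever nothing else is named, with each barrier counted from the separate reactants, each as the data set optimised it on its own. The energies are the RGD1 data set's own, at B3LYP-D3/TZVP; the set assigned the saddle point to this reaction with a trained classifier and reports no path followed from it at a DFT level; bond orders and charges are ours, at B3LYP-D3(BJ)/def2-SVP on the data set's geometries. The calculation gives a barrier of 72.4 kcal/mol in electronic energy at B3LYP-D3/TZVP in the gas phase (above the separate reactants, each as the data set optimised it on its own). For the balance of the two sides it gives a reaction energy in electronic energy at B3LYP-D3/TZVP in the gas phase (between the molecules of the two sides, each as the data set optimised it on its own) that comes to -6.7 kcal/mol. At this level the reaction lies further downhill than the rough balance that the forecaster expected. For the back reaction you find a reverse barrier of 79.2 kcal/mol in electronic energy at B3LYP-D3/TZVP in the gas phase (above the separate products, each as the data set optimised it on its own).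

That leaves the verdicts, item by item. On the height: the blind forecast of 68.0 kcal/mol for the barrier in electronic energy at B3LYP-D3/TZVP in the gas phase (above the separate reactants, each as the data set optimised it on its own) came out 4.4 kcal/mol too low. On the bond from C4 to O7: the blind forecast of 1.95 Å for C4-O7 at the transition state came out 0.06 Å too short, which counts as a hit. On the bond from O7 to H7: the forecast of 1.25 Å for O7-H7 came out 0.09 Å too short, which counts as a hit. On the position of the saddle point: the blind forecast that the transition state would be central holds: this is a central transition state.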